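The structures as drawn: `c1c[c:3]c(OC[CH:6]=[CH2:9])c(C2=NN(C(C)=O)[C@H](c3cccc(c3)F)C2)c1>>[c:3]12cccc(c2OC[CH:6][CH2:9]1)C1C[C@H](N(C(C)=O)N=1)c1cc(F)ccc1`. In the reactant, C3 is a benzene ring carbon that carries no hydrogen and bears the radical. Its neighbour in the ring holds the oxygen of the allyl group, and that oxygen is joined through a methylene group to C6, the inner alkene carbon. C9 is the terminal alkene carbon. On the other side of the oxygen-bearing carbon sits a five-membered ring with two nitrogens, which carries an acetyl group and a fluorophenyl group. The bond C9-C3 forms, and C9-C6 turns into a single bond. In the product the radical stands on C6. The reaction is a six-membered ring closure by an aryl radical onto an allyl group.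

The forecaster reasoned that an unpaired electron in an orbital with substantial s character should make C3 very reactive. The new carbon-carbon sigma bond was expected to be far stronger than the alkene pi bond lost, so the forecaster expected an early transition state. The forecaster argued that the tether should raise the barrier, since the radical orbital would have to reach the far alkene carbon along a suitable angle. The forecaster judged that the distant ring should have little electronic effect. The forecaster inferred that the forming bond should remain long.

For the forming bond, the calculation finds C9-C3 measuring 2.31 Å in the transition state. The forecast of 2.33 Å for C9-C3 came out 0.02 Å too long. The alkene bond shows C9-C6 at 1.32 Å at the path's start and C9-C6 at 1.34 Å in the transition structure. The new ring shows C9-C3 at 1.51 Å at the end of the path and C9-C6 at 1.48 Å at the path's product end.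

Now the energies: the zero is the path's first minimum, with gas-phase electronic energy. Energies and structures were produced by the neural network potential OrbMol v2. This closure has a barrier that comes to 8.5 kcal/mol. The blind forecast of 7.5 kcal/mol for the barrier proved 1.0 kcal/mol too low. The ring closure as a whole carries a reaction energy that comes to -38.0 kcal/mol from the first minimum to the last. The barrier comes from a single starting conformer. The potential stands in for ωB97M-V/def2-TZVPD.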